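In `C=C/[CH:8]=[C:3](c1ccccc1F)\[CH:4]=[CH:6]/[CH3:5]>>C=C[CH2:8]/[C:3](c1ccccc1F)=[CH:4]\[CH:6]=[CH2:5]`, one bond has to be made and one has to be broken: H5-C8 forms and H5-C5 breaks. H5 starts on C5, the methyl end of the chain, and ends on C8, the carbon that carries the vinyl group. The double bonds are redrawn along the chain: C5-C6 rises to a double bond, C4-C3 rises to a double bond, C6-C4 drops to a single bond and C3-C8 drops to a single bond. The fluorophenyl group stays on C3 and the vinyl group stays on C8. The step drawn here, read from left to right, is a [1,5]-sigmatropic hydrogen shift.

The saddle point of this shift and the minima on both sides were optimised at B3LYP-D3(BJ)/def2-SVP; each of the other levels is a single point on those same structures. How high is the barrier at that level? How far does the number differ at each of the other levels, and in which direction? What reaction energy does each level assign to the step?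

What follows is electronic energy at B3LYP-D3(BJ)/def2-SVP in the gas phase wherever nothing else is named, with each barrier counted from the reactant at its lowest located minimum. The sequence of shifts opens with one functional and one basis set: going from B3LYP-D3(BJ)/def2-SVP to M06-2X/6-311+G(d,p)//B3LYP-D3(BJ)/def2-SVP, in electronic energy in the gas phase, raises the barrier, counted from the reactant at its lowest located minimum, by 2.7 kcal/mol. With the other basis set on that same functional, going from B3LYP-D3(BJ)/def2-SVP to M06-2X/def2-TZVP//B3LYP-D3(BJ)/def2-SVP, in electronic energy in the gas phase, raises the barrier, counted from the reactant at its lowest located minimum, by 3.1 kcal/mol. A second functional comes next: going from B3LYP-D3(BJ)/def2-SVP to ωB97M-V/def2-TZVP//B3LYP-D3(BJ)/def2-SVP, in electronic energy in the gas phase, raises the barrier, counted from the reactant at its lowest located minimum, by 3.0 kcal/mol. A third functional then appears on the basis set of the opening level, and going from B3LYP-D3(BJ)/def2-SVP to ωB97X-D/6-311+G(d,p)//B3LYP-D3(BJ)/def2-SVP, in electronic energy in the gas phase, raises the barrier, counted from the reactant at its lowest located minimum, by 2.7 kcal/mol. The closing shift pairs that third functional with the other basis set: going from B3LYP-D3(BJ)/def2-SVP to ωB97X-D/def2-TZVP//B3LYP-D3(BJ)/def2-SVP, in electronic energy in the gas phase, raises the barrier, counted from the reactant at its lowest located minimum, by 3.0 kcal/mol.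

The barriers themselves now stand in the same order of levels, behind the value at the geometry's own level. Keeping the structures of the saddle point and of the minima on both sides as B3LYP-D3(BJ)/def2-SVP gave them, the barrier in electronic energy above the reactant at its lowest located minimum in the gas phase is 37.7 kcal/mol at B3LYP-D3(BJ)/def2-SVP, 40.3 kcal/mol at M06-2X/6-311+G(d,p), 40.8 kcal/mol at M06-2X/def2-TZVP, 40.7 kcal/mol at ωB97M-V/def2-TZVP, 40.3 kcal/mol at ωB97X-D/6-311+G(d,p) and 40.7 kcal/mol at ωB97X-D/def2-TZVP.

Now the reaction energies, from the structures of the two sides. At the level of the geometry, the step carries a 4.7 kcal/mol reaction energy in electronic energy between the separate, relaxed molecules of the two sides at B3LYP-D3(BJ)/def2-SVP in the gas phase. The next two single points assign it a 3.5 kcal/mol reaction energy in electronic energy between the separate, relaxed molecules of the two sides at M06-2X/6-311+G(d,p)//B3LYP-D3(BJ)/def2-SVP in the gas phase and a 3.6 kcal/mol reaction energy in electronic energy between the separate, relaxed molecules of the two sides at M06-2X/def2-TZVP//B3LYP-D3(BJ)/def2-SVP in the gas phase. The second functional in the sequence assigns it a 2.9 kcal/mol reaction energy in electronic energy between the separate, relaxed molecules of the two sides at ωB97M-V/def2-TZVP//B3LYP-D3(BJ)/def2-SVP in the gas phase. The closing pair of levels gives the step a 3.6 kcal/mol reaction energy in electronic energy between the separate, relaxed molecules of the two sides at ωB97X-D/6-311+G(d,p)//B3LYP-D3(BJ)/def2-SVP in the gas phase and a 3.7 kcal/mol reaction energy in electronic energy between the separate, relaxed molecules of the two sides at ωB97X-D/def2-TZVP//B3LYP-D3(BJ)/def2-SVP in the gas phase.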